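What the forecaster could see were the two drawn reactants, the product, the bonds that change, and the level and medium of the question. What it could not see was any number from the calculation. The reactants are `C=[CH:2][O:3]N` and `C[CH:5]=[C:8](O)O`, and the product is `C=[CH:2][CH:5](C)[C:8](O)(O)[O:3]N`. To fix the names, partner A is `C=[CH:2][O:3]N`, which bears C2 and O3, and partner B is `C[CH:5]=[C:8](O)O`, which bears C5 and C8. Read off the drawings, C5-C2 forms, C8-O3 forms and C2-O3 breaks. C8 carries two hydroxyl groups, C5 a methyl group, and O3 an amino group. The reacting atoms C2, O3, C8 and C5 close a ring of four atoms at the transition state.

The forecaster pictured an exchange among these four centres in which no fragment departs. It reasoned that such an event should be costly in energy. The forecaster thought that the hydroxyl groups on C8 would push electron density toward C5, and that C8 would then accept O3. In the forecaster's view the amino group should make O3 hard to displace from C2, and the vinylic position of C2 should resist displacement as well. The forecaster concluded that the substituents would offer little relief, and it expected a barrier above what ordinary pericyclic reactions need. For the geometry, the forecaster expected the breaking C2-O3 bond to be stretched a good deal. It expected C8-O3 to be still long, at a somewhat greater distance than C2-O3, since the forecaster thought the oxygen would be approaching a carbon that already bears two hydroxyl groups. The forecaster assumed that bond making and bond breaking would be roughly balanced, and it judged that the reaction would not release much energy; the transition state should therefore lie in the middle of the path.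

The geometry of the saddle point comes before any energy. For the new carbon-carbon contact, the optimised structure has C5-C2 at 1.67 Å at the transition state, against C5-C2 at 1.51 Å at the product end of the path. The forming carbon-oxygen contact appears as C8-O3 at 2.12 Å at the transition state, and the same contact ends as C8-O3 at 1.46 Å at the product end of the path. On this distance, the blind forecast of 2.05 Å for C8-O3 at the transition state is 0.07 Å shorter than the calculated value and counts as a hit. The bond that must be given up starts as C2-O3 at 1.37 Å at the reactant end of the path and is found as C2-O3 at 1.64 Å at the transition state. The forecast of 2.00 Å for C2-O3 is 0.36 Å longer than the calculated value.

How far each bond has come is a question for bond orders, and a convention is needed: the bond orders are of Wiberg's kind, in the IAO basis and the charges are IAO charges, at B3LYP-D3(BJ)/def2-SVP. By that count, C5-C2 stands at 77% of its change in bond order at the transition state, while C8-O3 stands at 27% of its change in bond order. For the breaking bond, C2-O3 stands at 40% of its change in bond order. Regarding the sequence, along the path C5-C2 changes before C8-O3, and along the path C5-C2 changes before C2-O3. The analysis also assigns a synchronicity of 0.70 at the transition state. Across the set, on average the three forming and breaking bonds stand at 48% of their change in bond order at the transition state. Where the saddle point lies on the path is then stated directly: the blind forecast that the transition state would be central holds: the transition state is central.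

Charge moves between the molecules as well: partner B has given up 0.40 e of charge at the transition state. On C8 the calculation finds a charge of 0.39 e on C8 at the reactant end of the path and a charge of 0.50 e on C8 at the transition state.

There remains the height of the barrier, and the convention for it is this: unless something else is named, an energy here is an electronic energy at ωB97M-V/def2-TZVP on geometries from B3LYP-D3(BJ)/def2-SVP in the gas phase, and a barrier is counted from the separated molecules. Two other functionals frame the value. On the level of the geometry itself the saddle point stands at a barrier of 47.3 kcal/mol in electronic energy above the separated molecules at B3LYP-D3(BJ)/def2-SVP in the gas phase. A second functional yields a barrier of 56.6 kcal/mol in electronic energy above the separated molecules at M06-2X/def2-TZVP//B3LYP-D3(BJ)/def2-SVP in the gas phase. The reference level of this discussion has a barrier of 54.5 kcal/mol in electronic energy above the separated molecules at ωB97M-V/def2-TZVP//B3LYP-D3(BJ)/def2-SVP in the gas phase. Set against that figure, the blind forecast of 50.0 kcal/mol for the barrier in electronic energy above the separated molecules at ωB97M-V/def2-TZVP//B3LYP-D3(BJ)/def2-SVP in the gas phase lies 4.5 kcal/mol under the calculated value.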